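Let us start where the forecaster started. The forecaster thought of a three-atom unit adding across an alkene to close a five-membered ring. We have `CC(=O)[C:6]#[N+:5][O-:2].C/[CH:4]=[CH:1]/C(F)(F)F>>CC(=O)[C:6]1=[N:5][O:2][C@H:4](C)[C@H:1]1C(F)(F)F` on the board. For names, partner A is `CC(=O)[C:6]#[N+:5][O-:2]`, which bears O2, N5 and C6, and partner B is `C/[CH:4]=[CH:1]/C(F)(F)F`, which bears C1 and C4. Reading the drawing: C6 carries an acetyl group, C1 carries the trifluoromethyl group, C4 carries a methyl group. C6-C1 forms and O2-C4 forms, and the product is a ring of five atoms as drawn, with C6, N5, O2, C4 and C1 in it.

The forecaster reasoned that the acetyl group would pull down the frontier orbitals of the three-atom unit. It reasoned that the alkene, with its trifluoromethyl group, would be electron-poor as well, so that the orbital match should be only moderate. The forecaster argued that substituents on both alkene carbons should push the barrier up compared with a terminal alkene. From these two points it guessed its barrier. For the geometry, the forecaster assumed that the carbon end of such a unit would engage the alkene before the oxygen end, so it expected the carbon-carbon contact to be the tighter one and the carbon-oxygen contact the longer one. The forecaster judged that a strongly exothermic ring closure with long forming bonds should have its saddle point early.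

Now we walk through what the calculation has, geometry before energy. We look at the carbon-carbon contact: the optimised saddle point shows C6-C1 at 2.18 Å at the transition state. On that distance, the forecast of 2.20 Å for C6-C1 came out 0.02 Å too long, which counts as a hit. For scale, the same pair of atoms ends as C6-C1 at 1.51 Å at the product end of the path. We move across the ring to the oxygen end, where the saddle point has O2-C4 at 2.48 Å at the transition state. The forecast of 2.45 Å for O2-C4 came out 0.03 Å too short, which counts as a hit. At the end of the path we find O2-C4 at 1.47 Å at the product end of the path.

How far have the bonds come at that geometry? A word on the measure we use: the bond orders are of Wiberg's kind, in the IAO basis, at B3LYP-D3(BJ)/def2-SVP. On that measure, C6-C1 stands at 28% of its change in bond order at the transition state, and O2-C4 stands at 20% of its change in bond order. We can also write that on average the two forming bonds stand at 24% of their change in bond order. The three bonds inside the partners are worth a line on the board too: the computed structure has a bond order of 2.05 for C6-N5, a bond order of 1.63 for C1-C4 and a bond order of 1.45 for N5-O2. We also note that along the path the bonds change in one stage. As to where the saddle point lies along the path, the blind forecast that the transition state would be early holds: the saddle point is early.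

Next the orbitals, which the opening argument leaned on. In the computed frontier energies, the gap from the HOMO of partner A to the LUMO of partner B at B3LYP-D3(BJ)/def2-SVP, 7.1 eV, is larger than the gap from the HOMO of partner B to the LUMO of partner A at B3LYP-D3(BJ)/def2-SVP, 5.6 eV.

Now energies, and we fix the convention before writing any: what follows is electronic energy with zero-point energy at ωB97M-V/def2-TZVP on geometries from B3LYP-D3(BJ)/def2-SVP in the gas phase wherever nothing else is named, with each barrier counted from the separated molecules. What does it cost to bring each partner into its saddle-point shape? Here the 17.6 kcal/mol of electronic energy to distort partner A, the 4.1 kcal/mol of electronic energy to distort partner B and the electronic interaction energy of -16.3 kcal/mol between them add up to the barrier of 5.4 kcal/mol in electronic energy above the separated molecules at B3LYP-D3(BJ)/def2-SVP in the gas phase. Over the whole step the calculation gives a -49.7 kcal/mol reaction energy in electronic energy with zero-point energy between the separate, relaxed molecules of the two sides at ωB97M-V/def2-TZVP//B3LYP-D3(BJ)/def2-SVP in the gas phase. That leaves the height of the climb itself, for which we write down a barrier in electronic energy with zero-point energy above the separated molecules at ωB97M-V/def2-TZVP//B3LYP-D3(BJ)/def2-SVP in the gas phase that comes to 10.7 kcal/mol. Set against this number, the blind forecast of 16.0 kcal/mol for the barrier in electronic energy with zero-point energy above the separated molecules at ωB97M-V/def2-TZVP//B3LYP-D3(BJ)/def2-SVP in the gas phase came out 5.3 kcal/mol too high.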